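A: `[Pd+:2]([c:5]1ccc2nc(NC(=O)c3ccc(C(C)(C)C)cc3)cn2c1)(<-[P:1](C(C)(C)C)(C(C)(C)C)C(C)(C)C)<-[OH:4][B-:3]1([c:6]2ccc(F)cc2)OCCO1>>[Pd:2]([c:5]1ccc2nc(NC(=O)c3ccc(C(C)(C)C)cc3)cn2c1)(<-[P:1](C(C)(C)C)(C(C)(C)C)C(C)(C)C)([c:6]1ccc(F)cc1)<-[OH:4][B:3]1OCCO1`

B: Start at the far end, with a tert-butyl group on a benzene ring. An amide carbonyl sits on that ring, and the amide nitrogen carries an imidazopyridine, a fused ring system that reaches the metal through C5.

A: Pd2 also carries a hydroxyl oxygen, O4, which links on to B3. The phosphine is tri-tert-butylphosphine, bound through P1.

B: B3 holds O4, the fluorophenyl carbon C6 and both oxygens of a glycol ring. The drawing puts a negative charge on B3 and a positive charge on Pd2.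

A: What happens here is a transmetalation, in which an aryl group moves from boron to palladium. C6 leaves B3 for Pd2.

B: The forecaster, seeing only the drawing, read the start as an ion pair held within one molecule, with cationic palladium crowded by the phosphine and tied through O4 to anionic boron. It took the site opposite P1 as nearly empty, open for C6 to swing into through a compact ring of Pd2, O4, B3 and C6. It judged the boronate a good donor and the fluoroaryl group only mildly deactivated, yet it charged a moderate cost for the strained ring and the lost stabilising contact. It pictured C6 bridging at the saddle point, with the bond to boron moderately stretched and the bond to palladium still well above its final length, the ipso carbon leaning in as a pi-type contact. For the end, it weighed the lost charge separation, the strong metal–aryl bond and the neutral boron against the strongly donating aryl opposite the phosphine and the cis aryls. It committed to moderate exothermicity.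

A: All of this is for the gas phase, in electronic energy, with barriers taken from the minimum where the step starts; a free energy is named as such. Trained on ωB97M-V/def2-TZVPD data, the neural network potential OrbMol v2 supplied geometries and energies; only one starting conformer was followed. The other arrangement of the groups round palladium was not computed. The search ended at a saddle point 9.2 kcal/mol above the start in electronic energy, with a free energy barrier of 8.1 kcal/mol at 298 K, low modes after Grimme. The guess for the barrier, 13.0 kcal/mol, lay 3.8 kcal/mol too high.

B: The end lies 3.0 kcal/mol below the start in electronic energy, and in free energy the end lies at -4.8 kcal/mol against the start. The calculation also lists 12.2 kcal/mol in electronic energy for the reverse step. On end minus start the forecaster said -9.0 kcal/mol, which is 6.0 kcal/mol too low.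

A: What does the geometry at the metal look like?

B: Around Pd2, C6 faces P1 and O4 faces C5 at the saddle point. Pd2-C6 reads 2.14 Å at the saddle point, against 2.37 Å before the step and 2.02 Å after the step. On the forming bond at the saddle point the forecaster said 2.25 Å, which is 0.11 Å too long. Before the step C6-B3 is 1.63 Å, at the saddle point 1.99 Å. For the breaking bond at the saddle point the guess was 1.85 Å, 0.14 Å too short.

A: And the remaining atoms?

B: The angle Pd2-C6-B3 goes from 86° before the step to 77° at the saddle point. At the saddle point B3-O4 comes to 1.46 Å; it is 1.55 Å before the step and 1.39 Å after the step. The sum of the three oxygen-boron-oxygen angles at B3 moves from 325° through 342° at the saddle point to 360°. Pd2-C5 moves from 1.97 Å through 1.97 Å at the saddle point to 1.98 Å.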